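What can be read off the drawing before any number is asked for? The reactant `OC[c:11]1[cH:9]cc[c:3]([O:4][CH2:8][CH:7]=[CH2:5])[cH:2]1` is a benzene ring that carries an allyl ether at C3 and a hydroxymethyl group at C11. Between these two ring carbons stands C2, which bears only a hydrogen. The oxygen O4 is joined to the methylene carbon C8, then come C7 and the terminal carbon C5 of the alkene. In the product `OC[C:11]1=[CH:9]C=C[C:3](=[O:4])[C@@H:2]1[CH2:5][CH:7]=[CH2:8]` the allyl group sits on C2 through C5, and O4 has become a carbonyl oxygen on C3. C2-C5 forms and O4-C8 breaks. C3-O4 rises to a double bond, as does C8-C7, while C7-C5 drops to a single bond. The atoms C2, C3, O4, C8, C7 and C5 make up the six-membered ring of the transition state, which has the boat shape; C9-C11 lies outside that ring.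

What would one say from the structures alone? The forecaster reasoned that the step is a single sigmatropic shift through one transition state, so the path should run in one stage. It argued that the ring gives up its cyclic conjugation here and that the boat should cost extra over a chair, and its barrier was guessed on those grounds. The forecaster thought that stretching the bond to oxygen would cost less than disturbing the ring at C2, so O4-C8 should change before C2-C5. The transition state was expected to be central.

To test any of this, two conventions have to be fixed. On energies: barriers are counted from the minimum at the reactant end of the path; unless something else is named they are given in electronic energy, in the gas phase, at B3LYP-D3(BJ)/def2-SVP. On bonds: by bond order is meant the Wiberg bond order in the IAO basis.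

Where do the two bonds of the shift stand close to the top of the path? The distances C2-C5 and O4-C8 are the thing to look at there: at 51% of the stretch of the path in which the bonds change the electronic energy at B3LYP-D3(BJ)/def2-SVP in the gas phase is 36.7 kcal/mol above the minimum at the reactant end of the path, with C2-C5 at 2.31 Å (bond order 0.30), O4-C8 at 2.14 Å (0.31). How high is the top itself? The path passes over a barrier of 36.9 kcal/mol in electronic energy above the minimum at the reactant end of the path at B3LYP-D3(BJ)/def2-SVP in the gas phase. A second functional on the same geometry gives a barrier of 43.9 kcal/mol in electronic energy above the minimum at the reactant end of the path at ωB97M-V/def2-TZVP//B3LYP-D3(BJ)/def2-SVP in the gas phase. As to the height, the blind forecast of 34.0 kcal/mol for the barrier in electronic energy above the minimum at the reactant end of the path at B3LYP-D3(BJ)/def2-SVP in the gas phase came out 2.9 kcal/mol too low.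

Where along the stretch does the top lie? The transition state comes at 55% of the stretch of the path in which the bonds change. The blind forecast that the transition state would be central holds: judged by how far the bond changes have come, the transition state is central.

Which of the two bonds moves when? That needs a mark for each bond. O4-C8 is half changed at 37% of the stretch of the path in which the bonds change, and C2-C5 is half changed at 64% of that stretch. Now the sequence: the blind forecast that O4-C8 would change before C2-C5 along the path holds: along the path O4-C8 changes before C2-C5.

What remains to be checked is the product end, where the new carbon-carbon contact and the distance from oxygen to the old methylene carbon deserve a look: at 97% of the stretch of the path in which the bonds change the electronic energy at B3LYP-D3(BJ)/def2-SVP in the gas phase is 23.1 kcal/mol above the minimum at the reactant end of the path, with C2-C5 at 1.71 Å (bond order 0.85), O4-C8 at 2.52 Å (0.03). Is there any second act hidden between these points? On the shape of the path, the blind forecast that the path would run in one stage holds: the path has a single stage.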